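`FC(F)(F)O[C:1]1=[CH:2][C@@H:8]2O[C@H:6]1[CH:5]=[CH:7]2`

A trifluoromethoxy group sits on C1 of the reactant, joined to the ring through its own oxygen, and the reaction as drawn is `FC(F)(F)O[C:1]1=[CH:2][C@@H:8]2O[C@H:6]1[CH:5]=[CH:7]2>>FC(F)(F)O[c:1]1[cH:2][cH:8]o[cH:6]1.[CH:7]#[CH:5]`. As drawn, from left to right, this step is a retro-Diels-Alder loss of an alkyne from a 7-oxanorbornadiene to a furan.

The reactant is a bicycle built on two junction carbons, C6 and C8, each of which carries one hydrogen. Three bridges span these two carbons. One is a single oxygen atom. The second runs from C6 through C1 and C2 to C8 and holds the C2-C1 double bond. The third runs from C6 through C5 and C7 to C8 and holds the C5-C7 double bond. So each junction carbon bears the bridging oxygen, a hydrogen and one carbon from each of the two alkene bridges: C6 is bonded to C1 and C5, and C8 is bonded to C2 and C7.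

The trifluoromethoxy group is the only substituent. It sits on C1, whose neighbour C6 is a junction carbon, and the other alkene carbon of that bridge, C2, bears a hydrogen and is bonded to C8. C5 and C7 bear one hydrogen each and nothing else.

Two bonds break, C8-C7 and C6-C5, and these are the two single bonds that tie the third bridge to the junction carbons. C8-C2 rises to a double bond, C1-C6 rises to a double bond, and C2-C1 drops to a single bond. C5-C7 rises to a triple bond, and acetylene departs as a separate molecule. The other product is a five-membered furan ring, with the former bridging oxygen as its ring oxygen and the trifluoromethoxy group on C1.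

Gas phase, electronic energies, barriers from the reactant at its lowest located minimum; the geometries come from B3LYP-D3(BJ)/def2-SVP. At B3LYP-D3(BJ)/def2-SVP this step's barrier is 37.7 kcal/mol, at ωB97M-V/def2-TZVP 42.9 kcal/mol: a move by +5.2 kcal/mol. The class's own record, 153 steps computed alike: a median move of +5.4 kcal/mol, eight of ten from +3.9 kcal/mol to +7.1 kcal/mol: this step lies inside that span. The barrier at B3LYP-D3(BJ)/def2-SVP with the class's median added came within 1.7 kcal/mol of the barrier at ωB97M-V/def2-TZVP in eight of ten or more of these steps: allow for as much on a next step of the class. Tried on this step: 43.1 kcal/mol expected, 42.9 kcal/mol found at ωB97M-V/def2-TZVP: off by 0.2 kcal/mol, inside the allowance.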